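Look at the two molecules the way the forecaster did, with nothing but the drawings. The forecaster thought at once of a three-atom unit adding across an alkene to close a five-membered ring. The forecaster reasoned that the cyano group on the carbon end of that unit would leave it short of electrons. It reasoned that the nitro group would do likewise to the alkene, and it judged that this pairing should put the barrier somewhat above that of well-paired cases. The forecaster expected a large release of energy, and it concluded that the transition state should therefore come early. What about the two new bonds? The forecaster mistakenly argued that the nitro group would leave the cyclopropyl-bearing carbon as the nucleophilic end of the alkene, when in fact it makes that carbon the electrophilic end. The carbon-carbon contact was therefore expected to be the tighter of the two, and the carbon-oxygen contact was expected to stay longer.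

Now let us name things properly, so that you can follow the atoms. In the whole reaction, `N#C[C:4]#[N+:5][O-:1].O=[N+]([O-])/[CH:2]=[CH:6]/C1CC1>>N#C[C:4]1=[N:5][O:1][C@H:2]([N+](=O)[O-])[C@H:6]1C1CC1`, partner A is `N#C[C:4]#[N+:5][O-:1]`, which bears O1, C4 and N5, and partner B is `O=[N+]([O-])/[CH:2]=[CH:6]/C1CC1`, which bears C2 and C6. Read the drawings: C4-C6 forms and O1-C2 forms, and the product ring holds O1, C2, C6, C4 and N5. C2 carries the nitro group and C6 carries the cyclopropyl ring. C4 carries the cyano group.

Where do the two partners stand at the saddle point? The reacting atoms make a ring of five atoms there, and the optimised structure has C4-C6 measuring 2.14 Å at the transition state. The forecast of 2.20 Å for C4-C6 is 0.06 Å longer than the calculated value and counts as a hit. Turn then to the oxygen end, where you find O1-C2 measuring 2.30 Å. On that second distance, the forecast of 2.50 Å for O1-C2 is 0.20 Å longer than the calculated value.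

How far has the bonding come by then? A word on definitions before you read anything: charges are IAO charges and bond orders are Wiberg bond orders in the IAO basis, at B3LYP-D3(BJ)/def2-SVP. In those terms C4-C6 has covered 34% of the way to its product bond order at the transition state, and O1-C2 has covered 22% of the way to its product bond order. Over both, the two forming bonds have made 28% of their change in bond order on average. As to where the saddle point lies on the path, the blind forecast that the transition state would be early holds: the transition state is early.

What does it cost to get there? Fix the convention: what follows is electronic energy with zero-point energy at ωB97M-V/def2-TZVP on geometries from B3LYP-D3(BJ)/def2-SVP in the gas phase wherever nothing else is named, with each barrier counted from the separated molecules. You can take the climb apart into pieces, one per partner and one for their meeting: the 21.7 kcal/mol of electronic energy to distort partner A, the 6.9 kcal/mol of electronic energy to distort partner B and the electronic interaction energy of -16.8 kcal/mol between them add up to the barrier of 11.8 kcal/mol in electronic energy above the separated molecules at B3LYP-D3(BJ)/def2-SVP in the gas phase. The end of the path is given by a reaction energy of -45.8 kcal/mol in electronic energy with zero-point energy between the separate, relaxed molecules of the two sides at ωB97M-V/def2-TZVP//B3LYP-D3(BJ)/def2-SVP in the gas phase. And the height of the saddle point itself? The calculation gives a barrier of 14.9 kcal/mol in electronic energy with zero-point energy above the separated molecules at ωB97M-V/def2-TZVP//B3LYP-D3(BJ)/def2-SVP in the gas phase. For this energy, the blind forecast of 12.0 kcal/mol for the barrier in electronic energy with zero-point energy above the separated molecules at ωB97M-V/def2-TZVP//B3LYP-D3(BJ)/def2-SVP in the gas phase lies 2.9 kcal/mol under the calculated value.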